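What does "the barrier" mean for the step `CN(C)[c:7]1nc[cH:6][n:4][n:2]1.COC(=O)C[C:5]#[CH:3]>>COC(=O)C[c:5]1[c:7](N(C)C)nc[cH:6][cH:3]1.[N:4]#[N:2]`, and how many numbers can that word stand for?

In `CN(C)[c:7]1nc[cH:6][n:4][n:2]1`, C7 carries the dimethylamino group and is bonded to N2. N2 is bonded to N4, and N4 to C6, which bears a hydrogen. In `[CH:3]#[C:5]CC(=O)OC`, C3 is the alkyne end with its hydrogen, and C5 carries the methylene group that links it to the methyl ester. As drawn, C7-C5 and C6-C3 form, while C7-N2 and N4-C6 break. N2 and N4 leave the ring as `N#N`. The remaining atoms make up the ring of `COC(=O)C[c:5]1[cH:3][cH:6]cn[c:7]1N(C)C`, where the dimethylamino group on C7 and the ester side chain on C5 are neighbours.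

The step drawn here, read from left to right, is a Diels-Alder reaction of a triazine or pyridazine with an alkyne in which dinitrogen leaves in the same kinetic step. From the saddle point the path followed at this level leads down to the aromatic ring and dinitrogen and passes the bicyclic adduct's geometry without stopping at a minimum.

Several things are open. How high is the saddle point of this step? From which starting point is that height counted? How far does the number move when the level of theory or the medium changes?

An answer needs a convention: what follows is electronic energy at ωB97M-V/def2-TZVP on geometries from B3LYP-D3(BJ)/def2-SVP in the gas phase, with each barrier counted from the separated molecules, wherever nothing else is named. For the triazine and the alkyne, the calculation finds a barrier that comes to 24.2 kcal/mol above the separated molecules, in electronic energy at ωB97M-V/def2-TZVP//B3LYP-D3(BJ)/def2-SVP in the gas phase.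

That count starts at the separated molecules. The reactant end of the path is a complex of the two partners, a minimum of its own. From that complex, the same saddle point has a barrier that comes to 32.7 kcal/mol above the complex of the two partners, in electronic energy at ωB97M-V/def2-TZVP//B3LYP-D3(BJ)/def2-SVP in the gas phase. How far apart do the two starting points lie? Counted from the complex of the two partners the barrier in electronic energy at B3LYP-D3(BJ)/def2-SVP in the gas phase is 11.5 kcal/mol higher than counted from the separated molecules. The depth of the complex is no sharp number here: in a double-zeta basis close partners borrow each other's basis functions, and that lowers both the complex and the transition state by a few kcal/mol against the separated molecules.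

Now the level of theory. The structures stay as they are, and the energy is evaluated anew. One set of structures, the saddle point and the minima on both sides as optimised at B3LYP-D3(BJ)/def2-SVP, gives a barrier in electronic energy above the separated molecules in the gas phase of 19.5 kcal/mol at B3LYP-D3(BJ)/def2-SVP, 24.1 kcal/mol at B3LYP-D3(BJ)/def2-TZVP, 24.6 kcal/mol at ωB97X-D/6-311+G(d,p), 22.8 kcal/mol at ωB97X-D/def2-SVP and 24.2 kcal/mol at ωB97M-V/def2-TZVP. Each of these values can also be read against the level on which the geometries were optimised. For this pair of partners, with B3LYP-D3(BJ)/def2-SVP as the reference, B3LYP-D3(BJ)/def2-TZVP//B3LYP-D3(BJ)/def2-SVP gives a barrier, counted from the separated molecules, that is 4.6 kcal/mol higher, in electronic energy in the gas phase. On the same structures, with B3LYP-D3(BJ)/def2-SVP as the reference, ωB97X-D/def2-SVP//B3LYP-D3(BJ)/def2-SVP gives a barrier, counted from the separated molecules, that is 3.3 kcal/mol higher, in electronic energy in the gas phase. And on those structures once again, with B3LYP-D3(BJ)/def2-SVP as the reference, ωB97X-D/6-311+G(d,p)//B3LYP-D3(BJ)/def2-SVP gives a barrier, counted from the separated molecules, that is 5.1 kcal/mol higher, in electronic energy in the gas phase.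

The medium comes last, and three continuum models are on hand. In the first of them, the barrier, counted from the separated molecules, rises by 1.8 kcal/mol on the way from the gas phase into a conductor-like polarizable continuum model of acetonitrile, at B3LYP-D3(BJ)/def2-SVP, in electronic energy. In the second, the barrier, counted from the separated molecules, rises by 3.7 kcal/mol on the way from the gas phase into the SMD (solvation model based on density) continuum model of acetonitrile, at B3LYP-D3(BJ)/def2-SVP, in electronic energy. In the third, the barrier, counted from the separated molecules, rises by 4.0 kcal/mol on the way from the gas phase into the SMD (solvation model based on density) continuum model of toluene, at B3LYP-D3(BJ)/def2-SVP, in electronic energy.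

Where does the step lead? It ends at `COC(=O)Cc1cccnc1N(C)C` and `N#N`. The step has a reaction energy of -83.3 kcal/mol between the minima at the two ends of the path, in electronic energy at B3LYP-D3(BJ)/def2-SVP in the gas phase. It also has a reaction energy of -89.3 kcal/mol between the minima at the two ends of the path, in electronic energy at ωB97M-V/def2-TZVP//B3LYP-D3(BJ)/def2-SVP in the gas phase.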